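Available to the forecaster were the structures, the bonds that change, the level and the medium; every number of the calculation stayed hidden. The reactant is `N#Cc1cccc([C@H:3]2[CH:2]=[CH:9][CH2:8][N:5]=[N:7]2)c1`, a six-membered ring whose atoms run C3, C2, C9, C8, N5, N7. C3 carries a phenyl ring with a cyano group in the meta position, and C8 is a methylene. The ring holds one carbon-carbon double bond, between C2 and C9, and one nitrogen-nitrogen double bond, between N5 and N7. The products are `C=C/C=C/c1cccc(C#N)c1` and `N#N`.

As drawn, from left to right, this step is a retro-Diels-Alder loss of dinitrogen from a 3,6-dihydropyridazine to a diene.

Two ring bonds break, C3-N7 and C8-N5. C3-C2 rises to a double bond, C9-C8 rises to a double bond, C2-C9 drops to a single bond, and N5-N7 becomes the triple bond of dinitrogen.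

From these structures the forecaster reasoned that the departure of dinitrogen would supply an enormous driving force. It argued that a strongly exothermic fragmentation should reach its transition state while the ring is stretched only modestly, and it concluded that the transition state should be early. The forecaster argued that the aryl group on C3 could delocalize the partial radical or cationic character developing there as the bond to nitrogen stretches; C8, a bare methylene, would have no such help. It expected C3-N7 to be the longer of the two ring bonds at the transition state, and it guessed a length for each. For the barrier, the forecaster assumed a facile thermal loss of nitrogen from this ring. It reasoned that the aryl group should lower the barrier slightly by stabilizing the transition state, and it guessed one figure for the climb.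

Now the calculation, beginning with the two ring bonds that must break. The optimised ring has C3-N7 measuring 1.52 Å at the reactant end of the path and C8-N5 measuring 1.50 Å. The optimised transition state has C3-N7 measuring 1.92 Å at the transition state. The forecast of 2.20 Å for C3-N7 came out 0.28 Å too long. At the methylene end the same structure has C8-N5 measuring 1.68 Å. The forecast of 1.95 Å for C8-N5 came out 0.27 Å too long.

Distances alone leave open how far the electrons have moved between the atoms. By bond order is meant the Wiberg bond order in the IAO basis, by charge the IAO charge, at B3LYP-D3(BJ)/def2-SVP. For the two ring bonds on their way out, the bond order of C8-N5 at the transition state, 0.71, is larger than that of C3-N7, 0.54. The carbon framework between C3 and C8 shows a C3-C2 bond order of 1.24 at the transition state, a C9-C8 bond order of 1.19 and a C2-C9 bond order of 1.64. The nitrogen pair has an N5-N7 bond order of 2.31. C3-N7 has made 43% of its change in bond order, and C8-N5 has made 25% of its change in bond order. The two breaking bonds have made 34% of their change in bond order on average, with a synchronicity of 0.75 at the transition state. The blind forecast that the transition state would be early holds: this is an early transition state. Along the path the bonds change in one stage.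

What remains is the energy of the step. Unless something else is named, an energy here is an electronic energy at ωB97M-V/def2-TZVP on geometries from B3LYP-D3(BJ)/def2-SVP in the gas phase, and a barrier is counted from the minimum at the reactant end of the path. The step as a whole comes with a reaction energy of -38.3 kcal/mol in electronic energy between the minima at the two ends of the path at ωB97M-V/def2-TZVP//B3LYP-D3(BJ)/def2-SVP in the gas phase. The last question is the height of the climb to the transition state. The barrier in electronic energy above the minimum at the reactant end of the path in the gas phase, always with the saddle point and the minima on both sides as optimised at B3LYP-D3(BJ)/def2-SVP, comes to 6.0 kcal/mol at B3LYP-D3(BJ)/def2-SVP, 8.8 kcal/mol at M06-2X/def2-TZVP, 10.2 kcal/mol at ωB97X-D/6-311+G(d,p), 10.0 kcal/mol at ωB97X-D/def2-TZVP and 10.2 kcal/mol at ωB97M-V/def2-TZVP. The blind forecast of 27.0 kcal/mol for the barrier in electronic energy above the minimum at the reactant end of the path at ωB97M-V/def2-TZVP//B3LYP-D3(BJ)/def2-SVP in the gas phase came out 16.8 kcal/mol too high.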